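A: Start with the drawing, `FC(F)(F)C(F)(F)[C@@H]1C[C@@H:6]2[N:1]=[N:3][C@H:5]1[CH:9]=[N:4]2`. C5 and C6 are bridgeheads, each with one hydrogen, and N1 and N3 form a doubly bonded bridge between them. C5 is joined to C9, which is doubly bonded to N4, and N4 is joined to C6. The pentafluoroethyl group stands on the ring carbon next to C5, and a methylene links that carbon to C6.

B: What happens to those atoms?

A: The full step is `FC(F)(F)C(F)(F)[C@@H]1C[C@@H:6]2[N:1]=[N:3][C@H:5]1[CH:9]=[N:4]2>>FC(F)(F)C(F)(F)[C@@H]1C[CH:6]=[N:4][CH:9]=[CH:5]1.[N:3]#[N:1]`. C5-N3 breaks and N1-C6 breaks, so N1 and N3 leave as a nitrogen molecule. In the remaining ring, C5-C9 rises to a double bond, C6-N4 rises to a double bond, and N4-C9 drops to a single bond. As drawn, from left to right, this step is a retro-Diels-Alder loss of dinitrogen from the bicyclic adduct of an azine and an alkene.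

B: What would a forecast from the structures alone say?

A: The forecaster reasoned that this bridged azo framework should be thermally labile. It judged that the fluorinated chain would act only mildly from its remote position. The forecaster expected the reaction to run downhill because a nitrogen triple bond and a conjugated ring would form.

B: How high is the climb, then?

A: Energies are given in electronic energy at ωB97M-V/def2-TZVP//B3LYP-D3(BJ)/def2-SVP in the gas phase and a barrier is counted from the reactant at its lowest located minimum, unless something else is named. On that footing the step has an 11.6 kcal/mol barrier in electronic energy above the reactant at its lowest located minimum at ωB97M-V/def2-TZVP//B3LYP-D3(BJ)/def2-SVP in the gas phase. The blind forecast of 25.0 kcal/mol for the barrier in electronic energy above the reactant at its lowest located minimum at ωB97M-V/def2-TZVP//B3LYP-D3(BJ)/def2-SVP in the gas phase was 13.4 kcal/mol too high.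

B: And from the minimum at the reactant end of the path?

A: That starting point gives an 11.6 kcal/mol barrier in electronic energy above the minimum at the reactant end of the path at ωB97M-V/def2-TZVP//B3LYP-D3(BJ)/def2-SVP in the gas phase.

B: What about other functionals on the same geometries?

A: Side by side, one set of structures, the saddle point and the minima on both sides as optimised at B3LYP-D3(BJ)/def2-SVP, gives a barrier in electronic energy above the reactant at its lowest located minimum in the gas phase of 7.9 kcal/mol at B3LYP-D3(BJ)/def2-SVP, 7.6 kcal/mol at B3LYP/6-31G(d), 11.0 kcal/mol at PBE0-D3(BJ)/def2-TZVP, 11.8 kcal/mol at ωB97X-D/def2-TZVP and 11.6 kcal/mol at ωB97M-V/def2-TZVP. Step by step, going from B3LYP-D3(BJ)/def2-SVP to B3LYP/6-31G(d)//B3LYP-D3(BJ)/def2-SVP, in electronic energy in the gas phase, moves the barrier, counted from the reactant at its lowest located minimum, by 0.3 kcal/mol: the two values count as about the same. Next, going from B3LYP-D3(BJ)/def2-SVP to PBE0-D3(BJ)/def2-TZVP//B3LYP-D3(BJ)/def2-SVP, in electronic energy in the gas phase, raises the barrier, counted from the reactant at its lowest located minimum, by 3.1 kcal/mol. The third comparison is this: going from B3LYP-D3(BJ)/def2-SVP to ωB97X-D/def2-TZVP//B3LYP-D3(BJ)/def2-SVP, in electronic energy in the gas phase, raises the barrier, counted from the reactant at its lowest located minimum, by 3.9 kcal/mol.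

B: And a continuum solvent?

A: For toluene, at B3LYP-D3(BJ)/def2-SVP, in electronic energy, a conductor-like polarizable continuum model of toluene in place of the gas phase raises the barrier, counted from the reactant at its lowest located minimum, by 1.1 kcal/mol, and at B3LYP-D3(BJ)/def2-SVP, in electronic energy, the SMD (solvation model based on density) continuum model of toluene in place of the gas phase raises the barrier, counted from the reactant at its lowest located minimum, by 1.2 kcal/mol. For acetonitrile, at B3LYP-D3(BJ)/def2-SVP, in electronic energy, a conductor-like polarizable continuum model of acetonitrile in place of the gas phase raises the barrier, counted from the reactant at its lowest located minimum, by 2.0 kcal/mol, and at B3LYP-D3(BJ)/def2-SVP, in electronic energy, the SMD (solvation model based on density) continuum model of acetonitrile in place of the gas phase raises the barrier, counted from the reactant at its lowest located minimum, by 2.5 kcal/mol.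

B: Where does the step lead?

A: The path closes with a -37.1 kcal/mol reaction energy in electronic energy between the minima at the two ends of the path at ωB97M-V/def2-TZVP//B3LYP-D3(BJ)/def2-SVP in the gas phase. It also has a -34.6 kcal/mol reaction energy in electronic energy between the minima at the two ends of the path at B3LYP-D3(BJ)/def2-SVP in the gas phase. The energy balance includes a -35.6 kcal/mol reaction energy in electronic energy between the separate, relaxed molecules of the two sides at ωB97M-V/def2-TZVP//B3LYP-D3(BJ)/def2-SVP in the gas phase. The blind forecast of -52.0 kcal/mol for the reaction energy in electronic energy between the separate, relaxed molecules of the two sides at ωB97M-V/def2-TZVP//B3LYP-D3(BJ)/def2-SVP in the gas phase was 16.4 kcal/mol too low.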